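`C[C:8]#[N+:6][CH2-:2].COC(=O)[CH:9]=[CH2:5]`

A methyl group sits on C8 and a methyl ester group on C9 in the step drawn as `C[C:8]#[N+:6][CH2-:2].COC(=O)[CH:9]=[CH2:5]>>COC(=O)[C@@H:9]1[C:8](C)=[N:6][CH2:2][CH2:5]1`. As drawn, from left to right, this step is a 1,3-dipolar cycloaddition of a nitrile ylide to an alkene. The ylide `[CH2-:2][N+:6]#[C:8]C` carries a formal plus charge on N6 and a formal minus charge on C2, a methylene end, and C8 is joined to N6 by a triple bond. The double bond of the alkene `[CH2:5]=[CH:9]C(=O)OC` joins C9 to C5, a methylene end. The product `COC(=O)[C@H:9]1[CH2:5][CH2:2][N:6]=[C:8]1C` is one molecule, a five-membered ring with one nitrogen atom in it. The ylide brings C8, N6 and C2 to that ring, and the alkene brings C9 and C5. Two bonds form: C8-C9 joins the methyl-bearing carbon of the ylide to the ester-bearing carbon of the alkene, and C2-C5 joins the two methylene ends. C9-C5 drops to a single bond. The link between C8 and N6 is drawn triple in the ylide and double in the product. No bond breaks as drawn. The formal charges on N6 and C2 are absent from the product. The new C8-C9 bond places the methyl group and the ester group on neighbouring ring atoms. C9 is a stereocentre in the product, and its configuration is drawn as one hand. The class is one in which two molecules become one; the level is B3LYP-D3(BJ)/def2-SVP in the gas phase, for geometries and harmonic frequencies too; a reaction energy here is the product side's energy less the reactant side's, taken between the separate, relaxed molecules of the two sides; 298.15 K, every species an ideal gas at 1 atm. This step's reaction energy is -71.7 kcal/mol in electronic energy and -52.6 kcal/mol in free energy: a correction of +19.1 kcal/mol. By itself the entropy term is +14.7 kcal/mol: of two molecules' translation and rotation only one molecule's is left in the product; the remaining +4.4 kcal/mol of the correction comes from zero-point energy and thermal enthalpy. Whatever the class, over 22,021 computed steps in which two molecules become one, the largest with 28 non-hydrogen atoms, around a median of +18.1 kcal/mol, four in five of the corrections lie from +16.1 kcal/mol to +19.7 kcal/mol; a step of an unknown class can go by this: add 18.1 kcal/mol to its electronic reaction energy, give or take 2.0 kcal/mol. That count is mostly of cycloadditions, though, and a whole class of any kind can lie outside its margin, often at about 15 kcal/mol. Narrowed to this class (262 counted steps) the median correction is +19.4 kcal/mol and four in five fall between +18.3 kcal/mol and +20.3 kcal/mol; the step told here stands inside that range. On a further step of the class the estimate of the reaction energy in free energy is its electronic reaction energy plus 19.4 kcal/mol, give or take 1.1 kcal/mol, that range's farthest reach from its median; it is the correction's spread that the margin measures: how accurate the reaction energy is at this level is another matter. The coarser rule, worked on this step, gives -53.6 kcal/mol where the calculation has -52.6 kcal/mol: 1.0 kcal/mol apart, inside the coarser rule's margin of 2.0 kcal/mol. The class's rule, worked likewise: -71.7 kcal/mol plus 19.4 kcal/mol gives -52.3 kcal/mol, 0.3 kcal/mol from the computed -52.6 kcal/mol, inside the class's margin of 1.1 kcal/mol; here the class's rule comes nearer.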